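`[CH2:9]=[S+:7][O-:6].O=C/[CH:3]=[CH:4]/c1ccco1`

A formyl group sits on C3 and a furan ring on C4 of the alkene, and the other molecule is a chain of three atoms with a methylene end at C9, sulfur at S7 and oxygen at O6: `[CH2:9]=[S+:7][O-:6].O=C/[CH:3]=[CH:4]/c1ccco1>>O=C[C@@H:3]1[O:6][S:7][CH2:9][C@H:4]1c1ccco1`. As drawn, from left to right, this step is a 1,3-dipolar cycloaddition of a sulfine (a thiocarbonyl oxide) to an alkene.

The sulfine `[CH2:9]=[S+:7][O-:6]` carries two hydrogens on C9 and nothing else beyond its three chain atoms. It is drawn with a double bond between C9 and S7, a single bond between S7 and O6, a formal positive charge on S7 and a formal negative charge on O6. In the alkene `O=C/[CH:3]=[CH:4]/c1ccco1`, C3 and C4 each bear one hydrogen, and the formyl group and the furan ring stand trans across the double bond. The furan ring is attached to C4 through the ring carbon next to the furan oxygen. Neither the carbon-oxygen double bond of the formyl group nor the furan ring carries a reacting atom.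

Two bonds form in this step. C9-C4 joins the methylene carbon to the alkene carbon bearing the furan ring, and O6-C3 joins the sulfine oxygen to the alkene carbon bearing the formyl group. C9-S7 drops to a single bond, and C4-C3 drops to a single bond. The transition state is endo, with the formyl group's carbonyl s-trans to the reacting C4-C3 double bond, and at this saddle point the reacting atoms form a ring of five atoms.

The product `O=C[C@@H:3]1[O:6][S:7][CH2:9][C@H:4]1c1ccco1` has a new five-membered ring in which sulfur and oxygen are neighbours and the formal charges are gone. C3 now bears O6, and C4 now bears C9; each of the two is a stereocentre as drawn.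

Electronic energies in the gas phase, barriers from the separated molecules; both levels on geometries from B3LYP-D3(BJ)/def2-SVP. This step's barrier reads 24.4 kcal/mol at M06-2X/def2-TZVP and 24.0 kcal/mol at ωB97M-V/def2-TZVP, a move by -0.4 kcal/mol. Eight of ten of the 435 steps of its class computed alike show a move between -0.3 kcal/mol and +0.8 kcal/mol, with a median of +0.3 kcal/mol: this step lies under the lower end of that span. The class's median move, +0.3 kcal/mol, is small: what counts on a next step of this class computed alike is the allowance: the barrier at M06-2X/def2-TZVP with the median added came within 0.6 kcal/mol of the barrier at ωB97M-V/def2-TZVP in eight of ten or more of these steps. On this step itself 24.4 kcal/mol with the median added gives 24.7 kcal/mol, 0.7 kcal/mol from the 24.0 kcal/mol at ωB97M-V/def2-TZVP: outside that allowance; without the median added the miss is 0.4 kcal/mol; this step is one of the 435 steps counted.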